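`C[c:1]1[n:8][n:9][cH:11][n:5][n:3]1.C[C:4](C(F)(F)F)=[CH2:2]`

Which bonds have to be made and broken here, C1-C4 and C11-C2 among them? Read them off the drawn step: `C[c:1]1[n:8][n:9][cH:11][n:5][n:3]1.C[C:4](C(F)(F)F)=[CH2:2]>>C[C@:1]12[N:8]=[N:9][C@H:11]([N:5]=[N:3]1)[CH2:2][C@:4]2(C)C(F)(F)F`. The step drawn here, read from left to right, is a Diels-Alder reaction of an azine with an alkene.

What is the azine? It is a tetrazine, a ring of six atoms that you can walk as C1, N8, N9, C11, N5, N3 and back to C1: four nitrogens and two carbons. C1 carries a methyl group and C11 carries a hydrogen. Each of these two carbons sits between two nitrogens, and the pair of nitrogens N8 and N9 lies on one side of the ring, the pair N3 and N5 on the other.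

And the alkene? Its double bond joins C4 to C2. C2 is a methylene end with two hydrogens. C4 carries a methyl group and a trifluoromethyl group.

Now pair up the atoms. Which alkene carbon bonds to which ring carbon? The drawing answers that: C1-C4 forms, so the carbon with the two groups bonds to the methyl-bearing ring carbon, and C11-C2 forms, so the methylene end bonds to the ring carbon with the hydrogen. Those are the two new bonds, and no bond breaks outright.

What about the other changes? There are seven, all of them changes of order. In the azine ring, C1-N3, C1-N8, N5-C11 and N9-C11 each drop to a single bond. N3-N5 and N8-N9 each rise to a double bond. In the alkene, C4-C2 drops to a single bond.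

What is new in the product? Three bridges of two atoms each now link C1 and C11: N8 and N9, N3 and N5, C4 and C2.

Counted from the separated molecules; in this class two molecules meet at the saddle point; all at B3LYP-D3(BJ)/def2-SVP, geometries and harmonic frequencies too, as ideal gases at 298.15 K and 1 atm each. A Gibbs free energy of activation adds to the electronic barrier the changes in zero-point energy, thermal enthalpy and, times minus the temperature, entropy. 13.7 kcal/mol in electronic energy, 30.0 kcal/mol in free energy: a correction of +16.3 kcal/mol. The entropy term alone comes to +15.6 kcal/mol: at the saddle point two molecules move as one unit, and free motion has turned into vibration. Over 223 counted reactions of the class: a median of +16.0 kcal/mol, +15.1 kcal/mol to +17.0 kcal/mol for four in five; here it lies inside that range. Adding 16.0 kcal/mol to the electronic barrier of each of these reactions gave the one in free energy to within 1.0 kcal/mol in at least four cases in five: the margin to keep. For this reaction the sum is 29.7 kcal/mol, the computed barrier 30.0 kcal/mol: a gap of 0.3 kcal/mol, inside the margin.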